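A: Begin with what the forecaster had: the drawn structures, the list of bonds that change, the level and the medium. It had no geometry, no energy and no bond order. The reactant is `[H]/N=C\[C:2](=O)[CH2:7][C:6](=O)[CH2:9]C`, a chain in which the methylene C7 sits between two carbonyl carbons, C2 and C6. C2 also carries the imine carbon, and C6 carries the ethyl group through C9.

B: And the products?

A: They are `O=[C:6]=[CH2:7]` and `[H]/N=C\[C:2](=O)[CH2:9]C`. C9-C2 forms. C7-C2 breaks. C9-C6 breaks. C7-C6 gains double-bond character. The ethyl group ends on C2, while C6 and C7 leave with the oxygen of C6. The reacting atoms C2, C7, C6 and C9 make a ring of four atoms at the saddle point.

B: How did the forecaster get from that to a barrier?

A: The forecaster reasoned that nothing in the structure would ease such a step by much. It thought the migrating carbon was a plain alkyl carbon with no heteroatom to steady it while it bridges. The leaving methylene was thought to get only weak help from the growing ketene. The forecaster judged that the imine on C2 could take up a small part of the charge, and it judged that the ketone at C6 would assist the cleavage at C7 only slightly. It expected a very high barrier, because two single bonds between carbons should be largely broken while one new single bond and one pi bond would be only partly made.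

B: And the geometry?

A: The forecaster pictured the two bonds at C2 as comparably advanced. It expected the breaking bond to be clearly stretched, and it expected the forming bond to be somewhat longer still. With both processes at a like stage, the transition state should sit in the middle of the path.

B: Then the optimised saddle point. Where is the new bond?

A: The structure has a C9-C2 distance of 1.94 Å at the transition state, and the forecast of 2.25 Å for C9-C2 came out 0.31 Å too long.

B: What about the bond from C2 to the methylene?

A: From a C7-C2 distance of 1.53 Å at the reactant end of the path it goes to a C7-C2 distance of 1.64 Å at the transition state. The forecast of 2.15 Å for C7-C2 came out 0.51 Å too long.

B: The third bond had no committed length. Where does it stand?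

A: The calculation finds a C9-C6 distance of 2.38 Å, against a C9-C6 distance of 1.52 Å at the reactant end of the path.

B: Lengths are one gauge. How far have the bonds come electronically?

A: A convention comes in here: charges are IAO charges and bond orders are Wiberg bond orders in the IAO basis, at B3LYP-D3(BJ)/def2-SVP. On that count, C9-C6 has covered 82% of the way to its product bond order at the transition state. Next, C9-C2 has covered 55% of the way to its product bond order, and C7-C2 has covered 22% of the way to its product bond order. The two bonds at C2 are thus less evenly advanced than the forecaster pictured, with C9-C2 ahead.

B: Is there a sequence along the path?

A: Along the path C9-C2 changes before C7-C2, and along the path C9-C6 changes before C7-C2. Even so, along the path the bonds change in one stage.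

B: What does the imaginary mode carry?

A: The saddle point has a single imaginary frequency of 685i cm-1. In it, C9-C2 makes up 58% of the stretching of the three forming and breaking bonds in the imaginary mode.

B: Averaged over the bonds, where does the saddle point lie?

A: The three forming and breaking bonds have made 53% of their change in bond order on average at the transition state. On the position, the blind forecast that the transition state would be central holds: this is a central transition state.

B: Now the energies. Under which convention?

A: Throughout, energies are given in electronic energy at ωB97M-V/def2-TZVP//B3LYP-D3(BJ)/def2-SVP in the gas phase, unless something else is named, and a barrier is counted from the minimum at the reactant end of the path. The two ends of the path are separated by a 21.1 kcal/mol reaction energy in electronic energy between the minima at the two ends of the path at ωB97M-V/def2-TZVP//B3LYP-D3(BJ)/def2-SVP in the gas phase.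

B: And the height of the saddle point, across the functionals?

A: One functional yields a barrier in electronic energy above the minimum at the reactant end of the path at B3LYP-D3(BJ)/def2-SVP in the gas phase that comes to 86.3 kcal/mol. A second yields a barrier in electronic energy above the minimum at the reactant end of the path at M06-2X/def2-TZVP//B3LYP-D3(BJ)/def2-SVP in the gas phase that comes to 86.4 kcal/mol. The third yields a barrier in electronic energy above the minimum at the reactant end of the path at ωB97M-V/def2-TZVP//B3LYP-D3(BJ)/def2-SVP in the gas phase that comes to 87.1 kcal/mol. As to that height, the blind forecast of 68.0 kcal/mol for the barrier in electronic energy above the minimum at the reactant end of the path at ωB97M-V/def2-TZVP//B3LYP-D3(BJ)/def2-SVP in the gas phase came out 19.1 kcal/mol too low.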